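As drawn, the varied group sits directly on a reacting atom. The dipole `[CH2:4]=[NH+:8][CH2-:7]` has a methylene end on each side of N8, named C4 and C7, and N8 carries one hydrogen. Its partner is either `C=CC(C)(C)C` in the tert-butyl member or `C=COC(=O)OC` in the methoxycarbonyloxy member. The tert-butyl reaction as drawn is `[CH2:4]=[NH+:8][CH2-:7].CC(C)(C)[CH:1]=[CH2:5]>>CC(C)(C)[C@H:1]1[CH2:7][NH:8][CH2:4][CH2:5]1`: C4-C5 forms, C7-C1 forms, and a pyrrolidine with five ring atoms comes out. C5 is a bare methylene in both members. C1 bears the group, attached through a quaternary carbon in one member and through an oxygen in the other.

What should such an exchange do to the barrier? The forecaster reasoned from the structures alone that the tert-butyl group would do nothing to help the alkene accept electrons from the dipole. The forecaster thought that its three methyl groups would also press toward the dipole at the forming bond to C1. The forecaster judged that the methoxycarbonyloxy group should leave the alkene a reasonable partner for the dipole. It pictured the carbonyl oxygen of that group settling near the hydrogen on N8 in a helpful contact. The forecaster concluded that the methoxycarbonyloxy member should have the lower barrier and that both effects would add to the gap.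

Unless something else is named, an energy here is an electronic energy at ωB97M-V/def2-TZVP on geometries from B3LYP-D3(BJ)/def2-SVP in the gas phase and a barrier is counted from the separated molecules. On the ordering of the two barriers, the blind forecast that the methoxycarbonyloxy member would have the lower barrier holds: the barrier in electronic energy above the separated molecules at ωB97M-V/def2-TZVP//B3LYP-D3(BJ)/def2-SVP in the gas phase for the tert-butyl member, 2.1 kcal/mol, is higher than that for the methoxycarbonyloxy member, -0.1 kcal/mol. How large is the effect? In the calculation, the barrier in electronic energy above the separated molecules at ωB97M-V/def2-TZVP//B3LYP-D3(BJ)/def2-SVP in the gas phase of the methoxycarbonyloxy member lies 2.2 kcal/mol below that of the tert-butyl member. The blind forecast of 3.0 kcal/mol for the gap by which the methoxycarbonyloxy member would lie below the other, both barriers taken in electronic energy above the separated molecules at ωB97M-V/def2-TZVP//B3LYP-D3(BJ)/def2-SVP in the gas phase, came out 0.8 kcal/mol too large, which counts as a hit.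

What do the two transition states look like? The group stands on C1. The next bond to ask about is C7-C1. How long is it in each member? The optimised structures have it that C7-C1 at the transition state of the methoxycarbonyloxy member, 2.48 Å, is shorter than that bond at the transition state of the tert-butyl member, 2.54 Å. And the bond at the bare methylene end? Here C4-C5 at the transition state of the methoxycarbonyloxy member, 2.52 Å, is longer than that bond at the transition state of the tert-butyl member, 2.47 Å. How do the two bonds stand against each other inside one member? C7-C1 at the transition state of the tert-butyl member, 2.54 Å, is longer than C4-C5, 2.47 Å, and C7-C1 at the transition state of the methoxycarbonyloxy member, 2.48 Å, is shorter than C4-C5, 2.52 Å.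

Lengths alone leave open how far each bond has come. By bond order is meant the Wiberg bond order in the IAO basis, at B3LYP-D3(BJ)/def2-SVP. C4-C5 and C7-C1 are about equally far along at the transition state of the tert-butyl member, and C7-C1 and C4-C5 are about equally far along at the transition state of the methoxycarbonyloxy member. Set side by side, the two members are about the same in the share of its change in bond order that C4-C5 has made and the share of its change in bond order that C7-C1 has made, all at the transition state. Where on the path do these saddle points lie? The transition state is early in both members.

What is left at the end of the step, once the ring is closed? The computed figures say that the reaction energy in electronic energy between the separate, relaxed molecules of the two sides at ωB97M-V/def2-TZVP//B3LYP-D3(BJ)/def2-SVP in the gas phase for the methoxycarbonyloxy member, -74.3 kcal/mol, is lower than that for the tert-butyl member, -72.1 kcal/mol. And at the level that supplied the geometries? There the barrier in electronic energy above the separated molecules at B3LYP-D3(BJ)/def2-SVP in the gas phase for the tert-butyl member, -0.4 kcal/mol, is higher than that for the methoxycarbonyloxy member, -3.8 kcal/mol.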